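Up on the board we have `C/[C:8](=[N:3]\C1CC1)[N-:7][N+:9]#[C:4]C1CC1>>C[c:8]1[n:3](C2CC2)[c:4](C2CC2)[n:9][n:7]1`, and the bond to make is C4-N3. No bond is drawn as breaking. The chain runs from N3 through C8, N7 and N9 to C4, with N7 drawn negative and N9 drawn positive. C4 bears one cyclopropyl group, N3 the other, and C8 the methyl group. The product carries a five-membered ring. C4-N9, drawn triple on the left, C8-N3, drawn double, and N7-C8, drawn single, all end up as bonds of that ring.

As drawn, from left to right, this step is a ring closure of an N-imidoyl nitrile imine to a 4H-1,2,4-triazole.

How high is the saddle point on the way there? And when we say "the barrier", which number do we mean? Let us fix our terms: what follows is electronic energy at ωB97M-V/def2-TZVP on geometries from B3LYP-D3(BJ)/def2-SVP in the gas phase, with each barrier counted from the reactant at its lowest located minimum, wherever nothing else is named.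

On that footing, the calculation gives a 2.8 kcal/mol barrier in electronic energy above the reactant at its lowest located minimum at ωB97M-V/def2-TZVP//B3LYP-D3(BJ)/def2-SVP in the gas phase. Now we go through the kinds of energy one at a time. Zero-point energy comes next, and with it we write a 2.3 kcal/mol barrier in electronic energy with zero-point energy above the reactant at its lowest located minimum at ωB97M-V/def2-TZVP//B3LYP-D3(BJ)/def2-SVP in the gas phase. For enthalpy we write a 1.8 kcal/mol barrier in enthalpy above the reactant at its lowest located minimum at ωB97M-V/def2-TZVP//B3LYP-D3(BJ)/def2-SVP in the gas phase. We can put the same question to the level of the geometries: at B3LYP-D3(BJ)/def2-SVP in the gas phase, enthalpy in place of electronic energy moves the barrier, counted from the reactant at its lowest located minimum, by 1.0 kcal/mol: the two values count as about the same.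

Then comes the free energy of activation, which is the difference in Gibbs energy between the saddle point and the starting state, the quantity that enters a rate.

The harmonic treatment gives a 3.2 kcal/mol barrier in free energy (harmonic, 1 atm) above the reactant at its lowest located minimum at ωB97M-V/def2-TZVP//B3LYP-D3(BJ)/def2-SVP in the gas phase. Treating the low modes differently, we arrive at a 2.9 kcal/mol barrier in free energy (low modes after Grimme, 1 atm) above the reactant at its lowest located minimum at ωB97M-V/def2-TZVP//B3LYP-D3(BJ)/def2-SVP in the gas phase. Now we change the standard state, and the harmonic treatment gives a 3.2 kcal/mol barrier in free energy (harmonic, 1 M) above the reactant at its lowest located minimum at ωB97M-V/def2-TZVP//B3LYP-D3(BJ)/def2-SVP in the gas phase. With the low modes treated as before, we have a 2.9 kcal/mol barrier in free energy (low modes after Grimme, 1 M) above the reactant at its lowest located minimum at ωB97M-V/def2-TZVP//B3LYP-D3(BJ)/def2-SVP in the gas phase.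

From where do we count? The left side holds a single molecule, so there is no pair of partners to pull apart. Our other zero lies on the path itself, and from it the climb comes to a 2.8 kcal/mol barrier in electronic energy above the minimum at the reactant end of the path at ωB97M-V/def2-TZVP//B3LYP-D3(BJ)/def2-SVP in the gas phase.

Where does the step lead? The calculation finds a reaction energy of -59.2 kcal/mol in electronic energy between the minima at the two ends of the path at ωB97M-V/def2-TZVP//B3LYP-D3(BJ)/def2-SVP in the gas phase. We also note a reaction energy of -51.1 kcal/mol in electronic energy between the minima at the two ends of the path at B3LYP-D3(BJ)/def2-SVP in the gas phase.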